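`[CH2:3]=[N+:8]=[N-:7].CS(=O)(=O)/[N:9]=[CH:6]/C`

The bonds we have to make are C3-C6 and N7-N9, and we write them against the drawing: `[CH2:3]=[N+:8]=[N-:7].CS(=O)(=O)/[N:9]=[CH:6]/C>>CS(=O)(=O)[N:9]1[N:7]=[N:8][CH2:3][C@@H:6]1C`. C3-N8 drops to a single bond and C6-N9 drops to a single bond. Let us take the partners one at a time. The diazo compound `[CH2:3]=[N+:8]=[N-:7]` is a chain of three atoms: C3 at the methylene end, N8 in the middle with its formal positive charge, and N7 at the other end with its formal negative charge. The imine `CS(=O)(=O)/[N:9]=[CH:6]/C` carries a methyl group on C6 and a methanesulfonyl group on N9. Joining C3 to C6 and N7 to N9 ties the two ends of the chain to the two atoms of the imine, so a ring closes. The product `C[C@H]1CN=NN1S(C)(=O)=O` is a ring of five atoms, with the methyl group and the sulfonyl group on neighbouring ring atoms.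

As drawn, from left to right, this step is a 1,3-dipolar cycloaddition of a diazo compound to an imine.

Two things stay open for us, the place of the transition state on the path and the order in which the two new bonds change. One convention for the board: energies are given in electronic energy at B3LYP-D3(BJ)/def2-SVP in the gas phase, unless something else is named, and a barrier is counted from the complex of the two partners. And one for the bonds: the bond orders are of Wiberg's kind, in the IAO basis.

We walk the path with our eyes on C3-C6 and N7-N9: at 25% of the stretch of the path in which the bonds change the electronic energy at B3LYP-D3(BJ)/def2-SVP in the gas phase is 11.5 kcal/mol above the complex of the two partners, with C3-C6 at 2.17 Å (bond order 0.31), N7-N9 at 2.62 Å (0.10). Where does the transition state lie? The transition state lies at 34% of the stretch of the path in which the bonds change. How high is it? The climb comes out as a 13.3 kcal/mol barrier in electronic energy above the complex of the two partners at B3LYP-D3(BJ)/def2-SVP in the gas phase. Beside it stands an 11.8 kcal/mol barrier in electronic energy above the complex of the two partners at ωB97M-V/def2-TZVP//B3LYP-D3(BJ)/def2-SVP in the gas phase.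

How far have the two new bonds come there? The two forming bonds have made 33% of their change in bond order at the transition state, on average: by that measure (under 40% early, over 60% late) it is early; where it lies on the way, in per cent of the stretch, is another measure. Which of C3-C6 and N7-N9 has come further at the transition state? C3-C6 is further along than N7-N9 at the transition state. Do the two bonds change together or one after the other? Along the path N7-N9 lags behind C3-C6.

Then we read C3-C6 and N7-N9 again: at 49% of the stretch of the path in which the bonds change the electronic energy at B3LYP-D3(BJ)/def2-SVP in the gas phase is 8.1 kcal/mol above the complex of the two partners, with C3-C6 at 1.65 Å (bond order 0.83), N7-N9 at 2.42 Å (0.34). The point at 49% of that stretch is not the path's end: its energy stands 21.9 kcal/mol above the minimum at the product end of the path. For the step the calculation gives a -13.8 kcal/mol reaction energy in electronic energy between the minima at the two ends of the path at B3LYP-D3(BJ)/def2-SVP in the gas phase.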